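Student: Given `[N-:7]=[N+:1]=[O:8].CS(=O)(=O)/[CH:3]=[CH:6]/C>>CS(=O)(=O)[C@@H:3]1[O:8][N:1]=[N:7][C@H:6]1C`, which bonds change between the labelled atoms, and how far does the barrier of this step depend on the kind of calculation?

Tutor: Two bonds have to be made, O8-C3 and N7-C6, and two drawn double bonds are affected: O8-N1 drops to a single bond, and C3-C6 drops to a single bond. As drawn, from left to right, this step is a 1,3-dipolar cycloaddition of nitrous oxide to an alkene. The nitrous oxide is `[N-:7]=[N+:1]=[O:8]`. N1 stands in the middle of it with a positive formal charge, double-bonded to O8 on one side and to N7 on the other, and N7 carries a negative formal charge. The alkene is `CS(=O)(=O)/[CH:3]=[CH:6]/C`, drawn trans across its C3-C6 double bond. C3 bears a methylsulfonyl group and one hydrogen, and C6 bears a methyl group and one hydrogen. The product, `C[C@@H:6]1[N:7]=[N:1][O:8][C@H:3]1S(C)(=O)=O`, has a new ring of five atoms and carries no formal charges. In it, C3 now bears O8 as well as its sulfonyl group, and C6 bears N7 as well as its methyl group.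

Counted from the separated molecules: electronic energies, gas phase, geometries from B3LYP-D3(BJ)/def2-SVP throughout. This step's barrier reads 33.6 kcal/mol at M06-2X/def2-TZVP and 30.7 kcal/mol at ωB97M-V/def2-TZVP, a move by -2.9 kcal/mol. Computed alike, 284 steps of its class show a median move of -2.9 kcal/mol; the middle eight tenths reach from -3.3 kcal/mol to -2.6 kcal/mol: this step lies inside that span. The barrier at ωB97M-V/def2-TZVP of a next step computed alike is estimated by its barrier at M06-2X/def2-TZVP with the class's median added, give or take 0.4 kcal/mol: of the steps counted, eight of ten or more bear that out. Before anything is added, this step's two barriers stand 2.9 kcal/mol apart; the median puts the sum at 30.7 kcal/mol, a distance of 0.0 kcal/mol: within the allowance. This step is itself among the 284 steps counted.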